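Notes to self on one rearrangement, for when I come back to it. What the drawing shows: `c1cncc(S[C:6]([O:7][CH2:4][CH:9]=[CH2:2])=[S:3])c1>>c1cncc(S[C:6](=[O:7])[S:3][CH2:2][CH:9]=[CH2:4])c1`. On the left, C6 carries three things: O7, a double bond to S3, and another sulfur atom that ties it to a pyridine ring. O7 bears an allyl group, with C4 the methylene carbon on oxygen, C9 the middle carbon and C2 the terminal alkene carbon. On the right, S3 bears that chain through C2, and C6 has a double bond to O7. The pyridine ring and its sulfur are untouched on both sides.

Bond by bond: S3-C2 forms and O7-C4 breaks. C6-O7 rises to a double bond, S3-C6 drops to a single bond, C4-C9 rises to a double bond and C9-C2 drops to a single bond. The step drawn here, read from left to right, is a [3,3] rearrangement of an O-allylic thiono compound to the S-allylic thiolo compound, drawn as one step. At the saddle point, S3, C6, O7, C4, C9 and C2 make a ring of six atoms, in a chair shape. That saddle point and the minima on both sides were optimised at B3LYP-D3(BJ)/def2-SVP. The levels B3LYP/6-31G(d) and M06-2X/def2-TZVP are single points on those geometries.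

Open for now: how high is the barrier at this one saddle point? How far apart do the numbers lie across these three levels? And what reaction energy goes with each?

The setting, unless another is named: electronic energy, B3LYP-D3(BJ)/def2-SVP, the gas phase, with a barrier measured from the reactant at its lowest located minimum.

Shifts come ahead of the barriers in these notes. In electronic energy in the gas phase, the change from B3LYP-D3(BJ)/def2-SVP to B3LYP/6-31G(d)//B3LYP-D3(BJ)/def2-SVP moves the barrier, counted from the reactant at its lowest located minimum, by 0.9 kcal/mol: the two values count as about the same. The other single-point level comes next. In electronic energy in the gas phase, the change from B3LYP-D3(BJ)/def2-SVP to M06-2X/def2-TZVP//B3LYP-D3(BJ)/def2-SVP raises the barrier, counted from the reactant at its lowest located minimum, by 5.6 kcal/mol.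

For the barriers themselves, with the geometry's own level at the head of the list, level after level on the same structures (the saddle point and the minima on both sides, from B3LYP-D3(BJ)/def2-SVP), the barrier in electronic energy above the reactant at its lowest located minimum in the gas phase reads 25.5 kcal/mol at B3LYP-D3(BJ)/def2-SVP, 26.4 kcal/mol at B3LYP/6-31G(d) and 31.1 kcal/mol at M06-2X/def2-TZVP.

Now the other end of the path, the product set against the reactant, again level by level. The optimised minima give a reaction energy of -12.5 kcal/mol between the reactant and the product, each at its lowest located minimum, in electronic energy at B3LYP-D3(BJ)/def2-SVP in the gas phase. Next comes a reaction energy of -13.2 kcal/mol between the reactant and the product, each at its lowest located minimum, in electronic energy at B3LYP/6-31G(d)//B3LYP-D3(BJ)/def2-SVP in the gas phase. Then comes a reaction energy of -12.5 kcal/mol between the reactant and the product, each at its lowest located minimum, in electronic energy at M06-2X/def2-TZVP//B3LYP-D3(BJ)/def2-SVP in the gas phase.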